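Read from `Clc1ccc([NH2+:4][BH3-:3])cc1.C1CC1[N:6]=[CH2:2]>>Clc1ccc([NH:4][BH2:3])cc1.C1CC1[NH:6][CH3:2]`, the bonds to be made are H4-N6 and H3-C2, and the bonds to be broken are H4-N4 and B3-H3. As drawn, from left to right, this step is a transfer of two hydrogens from an amine borane to an imine. The first molecule, `[BH3-:3][NH2+:4]c1ccc(Cl)cc1`, has a benzene ring with a chlorine para to N4. N4 carries a positive formal charge and bears the ring, B3, H4 and a second hydrogen. B3 carries a negative formal charge and bears N4, H3 and two further hydrogens. The second molecule, `[CH2:2]=[N:6]C1CC1`, has a carbon-nitrogen double bond between C2 and N6. C2 is a methylene end, and N6 bears a cyclopropyl group, a three-membered carbon ring. New in `[CH3:2][NH:6]C1CC1` are the two bonds to hydrogen: N6 now bears the former H4, C2 now bears the former H3 and is a methyl group, and C2-N6 drops to a single bond. In `[BH2:3][NH:4]c1ccc(Cl)cc1`, N4 has lost H4, B3 has lost H3, and neither atom carries a formal charge. Geometries from B3LYP-D3(BJ)/def2-SVP; on them electronic energies in the gas phase, barriers from the separated molecules. This step's barrier reads 9.4 kcal/mol at M06-2X/def2-TZVP and 10.2 kcal/mol at ωB97M-V/def2-TZVP, a move by +0.8 kcal/mol. Over 122 steps of the class, computed alike, that change has a median of +1.6 kcal/mol; its middle eight tenths run from +0.9 kcal/mol to +2.1 kcal/mol: this step lies under the lower end of that span. For a next step computed alike expect the barrier at ωB97M-V/def2-TZVP within 0.7 kcal/mol of its barrier at M06-2X/def2-TZVP plus the class's median: in eight of ten cases or more a counted step stayed within the allowance. If nothing is added, this step's barrier at M06-2X/def2-TZVP is 0.8 kcal/mol off the one at ωB97M-V/def2-TZVP; after the median is added the sum, 11.0 kcal/mol, stands 0.8 kcal/mol away, outside the allowance. None of the 122 steps counted is this step.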